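We begin with the bonds that form and break, and we put the whole step on the board: `[Pd+:3]<-1(<-[P:1](C)(c2c(cccc2)[P:6]1(C)C)C)[CH2:2][CH2:5]c1c(C)ccc(c1)-c1nc(c(O)c(O)n1)C(OC)=O>>[PdH+:3]<-1<-2(<-[CH2:2]=[CH:5]1c1c(C)ccc(-c3nc(O)c(O)c(n3)C(=O)OC)c1)<-[P:6](c1ccccc1[P:1]2(C)C)(C)C`. In the drawing Pd3-H5 forms while C5-H5 breaks; C5 joins Pd3 as part of the bound alkene. The step is the loss of a beta hydrogen from a cationic palladium alkyl to the metal. Everything that follows on this board comes from a single origin. The source of both geometries and energies is the neural network potential OrbMol v2. Now we read what sits on the metal. At the start Pd3 carries bis(dimethylphosphino)benzene. Its phosphorus atoms, P1 and P6, each carry two methyl groups and sit on neighbouring carbons of a benzene ring, and together with Pd3 they close a chelate ring. The remaining carbon ligand is C2, a methylene group on Pd3, and C2 is bonded to C5. C5 carries H5 and an aryl ring; that ring holds a methyl group and a pyrimidine, and the pyrimidine in turn wears two hydroxyl groups and a methyl ester. At the end of the drawing, C2 and C5 sit together on Pd3 as the alkene, with H5 on the metal beside them.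

The drawing leaves some matters open. Does H5 already feel the metal before it leaves C5? At the start H5 and C5 are held by Pd3 in an agostic contact, which the drawing leaves out. Which atoms stand opposite each other across the metal, and which arrangements did we compute? At the start C2 stands across Pd3 from P6, at the end the former H5 from P1, and no rearranged form was computed. What charge do we write on the complex, and does anything accompany it? The system bears a single positive charge overall, and the counterion was left out.

Now we walk the points, following H5 first. Before the step C5-H5 is 1.19 Å, at the saddle point 1.69 Å. Pd3-H5 is 1.60 Å in the transition structure and 1.58 Å after the step. What do the carbons do on the metal meanwhile? Pd3-C5 is 2.35 Å before the step and 2.31 Å in the transition structure. Pd3-C2 is 2.03 Å before the step, 2.15 Å in the transition state and 2.29 Å after the step. C2-C5 is 1.50 Å before the step, 1.41 Å in the transition state and 1.37 Å after the step. Do the phosphorus atoms feel the change? At the transition state Pd3-P6 reads 2.28 Å; it is 2.34 Å before the step and 2.22 Å after the step. Before the step Pd3-P1 is 2.24 Å, at the saddle point 2.31 Å, after the step 2.34 Å.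

We note the level before we write any energy. OrbMol v2 approximates ωB97M-V/def2-TZVPD; a small network taught at this level on similar steps corrected its electronic energies. With that in hand, we turn to the energies. Values are gas-phase electronic energy, measured from the starting form, save where noted. We read a 4.2 kcal/mol barrier in electronic energy for the forward direction. The barrier belongs to a single initial conformer. The step also carries an activation barrier of 3.8 kcal/mol in free energy (298 K, one atmosphere, low modes after Grimme). The correction enters the electronic energy only, and the thermal terms are the potential's own. The second minimum sits 1.2 kcal/mol above the first in electronic energy. The free energy of the step at 298 K comes to 1.6 kcal/mol. Zero-point energy is not part of the electronic energies, and a hydrogen moves in this step. One barrier of the step, forward or back, lies near the method's error.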